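`CC(C)(C)[CH2:8]\[CH:6]=[CH:5]/[CH:3]=[CH:2]\C=C\Cl`

Look at the two carbons that matter before anything moves. C8 carries a tert-butyl group and H8. C2 carries a chlorovinyl group, with the chlorine on the outer carbon of that group. Between them lie C6, C5 and C3, in a chain of alternating single and double bonds. Here is the step as drawn: `CC(C)(C)[CH2:8]\[CH:6]=[CH:5]/[CH:3]=[CH:2]\C=C\Cl>>CC(C)(C)/[CH:8]=[CH:6]/[CH:5]=[CH:3]\[CH2:2]/C=C/Cl`.

Now compare the two sides. On the left H8 stands on C8; on the right it stands on C2. H8-C8 breaks and H8-C2 forms. C8-C6 rises to a double bond, C5-C3 rises to a double bond, C6-C5 drops to a single bond and C3-C2 drops to a single bond.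

As drawn, from left to right, this step is a [1,5]-sigmatropic hydrogen shift.

That leaves two questions for you. How high is the barrier of this step? And when somebody quotes that barrier, which number have they quoted?

Start by fixing what you count: barriers are counted from the reactant at its lowest located minimum; unless something else is named they are given in electronic energy, in the gas phase, at ωB97M-V/def2-TZVP//B3LYP-D3(BJ)/def2-SVP. On that footing the calculation finds a barrier in electronic energy above the reactant at its lowest located minimum at ωB97M-V/def2-TZVP//B3LYP-D3(BJ)/def2-SVP in the gas phase that comes to 42.2 kcal/mol.

Now walk through the kinds of energy, one at a time. The zero-point correction is the next stop, and there you find a barrier in electronic energy with zero-point energy above the reactant at its lowest located minimum at ωB97M-V/def2-TZVP//B3LYP-D3(BJ)/def2-SVP in the gas phase that comes to 38.4 kcal/mol. What does enthalpy give? You get a barrier in enthalpy above the reactant at its lowest located minimum at ωB97M-V/def2-TZVP//B3LYP-D3(BJ)/def2-SVP in the gas phase that comes to 38.0 kcal/mol.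

Next comes the quantity that enters a rate expression: the gap between the saddle point and the reactant at a given temperature and pressure, with the thermal motion of each counted. In its plain form you have a barrier in free energy (harmonic, 1 atm) above the reactant at its lowest located minimum at ωB97M-V/def2-TZVP//B3LYP-D3(BJ)/def2-SVP in the gas phase that comes to 39.4 kcal/mol. What happens when the low modes get their own treatment? You reach a barrier in free energy (low modes after Grimme, 1 atm) above the reactant at its lowest located minimum at ωB97M-V/def2-TZVP//B3LYP-D3(BJ)/def2-SVP in the gas phase that comes to 39.0 kcal/mol. And the standard state? The harmonic treatment now gives a barrier in free energy (harmonic, 1 M) above the reactant at its lowest located minimum at ωB97M-V/def2-TZVP//B3LYP-D3(BJ)/def2-SVP in the gas phase that comes to 39.4 kcal/mol, and the treatment of the low modes gives a barrier in free energy (low modes after Grimme, 1 M) above the reactant at its lowest located minimum at ωB97M-V/def2-TZVP//B3LYP-D3(BJ)/def2-SVP in the gas phase that comes to 39.0 kcal/mol.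

Next, keep the geometries and swap the method. Keeping the structures of the saddle point and of the minima on both sides as B3LYP-D3(BJ)/def2-SVP gave them, the barrier in electronic energy above the reactant at its lowest located minimum in the gas phase is 40.4 kcal/mol at B3LYP-D3(BJ)/def2-SVP, 41.2 kcal/mol at B3LYP-D3(BJ)/6-31G(d), 43.3 kcal/mol at M06-2X/def2-TZVP and 42.2 kcal/mol at ωB97M-V/def2-TZVP. How does each compare with the method that made the geometries? Going from B3LYP-D3(BJ)/def2-SVP to B3LYP-D3(BJ)/6-31G(d)//B3LYP-D3(BJ)/def2-SVP, in electronic energy in the gas phase, moves the barrier, counted from the reactant at its lowest located minimum, by 0.8 kcal/mol, which counts as about the same. Going from B3LYP-D3(BJ)/def2-SVP to M06-2X/def2-TZVP//B3LYP-D3(BJ)/def2-SVP, in electronic energy in the gas phase, raises the barrier, counted from the reactant at its lowest located minimum, by 2.9 kcal/mol.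

What about a continuum solvent around the molecule? Going from the gas phase to a conductor-like polarizable continuum model of acetonitrile at B3LYP-D3(BJ)/def2-SVP, in electronic energy, moves the barrier, counted from the reactant at its lowest located minimum, by 0.6 kcal/mol, which counts as about the same, and going from the gas phase to the SMD (solvation model based on density) continuum model of acetonitrile at B3LYP-D3(BJ)/def2-SVP, in electronic energy, moves the barrier, counted from the reactant at its lowest located minimum, by 0.7 kcal/mol, which counts as about the same. For the other solvent, going from the gas phase to a conductor-like polarizable continuum model of toluene at B3LYP-D3(BJ)/def2-SVP, in electronic energy, moves the barrier, counted from the reactant at its lowest located minimum, by 0.4 kcal/mol, which counts as about the same, and going from the gas phase to the SMD (solvation model based on density) continuum model of toluene at B3LYP-D3(BJ)/def2-SVP, in electronic energy, moves the barrier, counted from the reactant at its lowest located minimum, by 0.3 kcal/mol, which counts as about the same.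

Where does the step lead? The step has a reaction energy in electronic energy between the minima at the two ends of the path at ωB97M-V/def2-TZVP//B3LYP-D3(BJ)/def2-SVP in the gas phase that comes to -0.8 kcal/mol. It also shows a reaction energy in electronic energy between the minima at the two ends of the path at B3LYP-D3(BJ)/def2-SVP in the gas phase that comes to 1.3 kcal/mol.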